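The furan `CO[c:3]1o[cH:5][cH:8][cH:1]1` carries a methoxy group on C3, an atom bonded to the ring oxygen and to C1. C5, on the other side of that oxygen, carries hydrogen and is bonded to C8. The aldehyde `CN(C)C(=O)C[CH:7]=[O:6]` has its carbonyl carbon C7 joined to O6, to hydrogen and to a methylene group that leads to the dimethylamide group.

Two bonds form on each path, and the furan can take up the carbonyl in two orientations. In the ortho paths C3-C7 forms and C5-O6 forms. The exo ortho case, as a reaction: `CO[c:3]1o[cH:5][cH:8][cH:1]1.CN(C)C(=O)C[CH:7]=[O:6]>>CO[C@:3]12O[C@H:5]([CH:8]=[CH:1]1)[O:6][C@H:7]2CC(=O)N(C)C`. In the meta paths C5-C7 forms and C3-O6 forms. Each orientation comes as an endo and an exo path, giving four paths from the same two molecules. In each path C1-C8 rises to a double bond, C3-C1 drops to a single bond, C5-C8 drops to a single bond and C7-O6 drops to a single bond. At the transition state the reacting atoms form a ring of six atoms.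

From these structures the forecaster reasoned that the methoxy group would make C5 the most nucleophilic carbon of the furan and C3 the best site for positive charge. It expected C7 to be the electrophilic end of the carbonyl and O6 the nucleophilic end. The forecaster argued that the meta paths would match these poles, with C5 attacking C7 and O6 closing onto C3. The ortho paths would run against the polarization of both partners, and the forecaster judged that both would lie well above both meta paths. The forecaster expected that the amide oxygen on the endo meta path would help the developing positive charge on the furan, placing that path just below the exo meta path. Between the ortho paths the endo orientation should press the side chain against the methoxy group and the diene, and the forecaster expected that exo ortho would lie below endo ortho.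

Energies are given in electronic energy at ωB97M-V/def2-TZVP//B3LYP-D3(BJ)/def2-SVP in the gas phase and a barrier is counted from the separated molecules, unless something else is named. The blind forecast that the barriers would rise in the order the endo meta path, the exo meta path, the exo ortho path and the endo ortho path does not hold: in rising order of the barrier in electronic energy above the separated molecules at ωB97M-V/def2-TZVP//B3LYP-D3(BJ)/def2-SVP in the gas phase: the exo meta path, 11.7 kcal/mol; the endo meta path, 13.4 kcal/mol; the exo ortho path, 23.0 kcal/mol, and the endo ortho path, 23.1 kcal/mol, about the same.

Bond orders are Wiberg bond orders in the IAO basis and charges are IAO charges, at B3LYP-D3(BJ)/def2-SVP. The exo ortho path has C3-C7 at 1.93 Å and C5-O6 at 1.94 Å at the transition state of the exo ortho path. The endo meta path shows C5-C7 at 1.80 Å and C3-O6 at 2.18 Å at the transition state of the endo meta path, and at the transition state of the endo meta path, C3-O6 is less advanced than C5-C7. The exo meta path comes to C5-C7 at 1.78 Å and C3-O6 at 2.20 Å at the transition state of the exo meta path, and C5-C7 is further along than C3-O6 at the transition state of the exo meta path. The endo ortho path has C3-C7 at 1.88 Å and C5-O6 at 2.05 Å at the transition state of the endo ortho path, and C3-C7 is further along than C5-O6 at the transition state of the endo ortho path. The transition state is central in all four paths.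

The exo meta path is favoured over the endo meta path, of the paths computed, and the barrier in electronic energy above the separated molecules at ωB97M-V/def2-TZVP//B3LYP-D3(BJ)/def2-SVP in the gas phase of the exo meta path lies 1.7 kcal/mol below that of the endo meta path. Against the exo ortho path, the barrier in electronic energy above the separated molecules at ωB97M-V/def2-TZVP//B3LYP-D3(BJ)/def2-SVP in the gas phase of the exo meta path lies 11.3 kcal/mol below that of the exo ortho path. Against the endo ortho path, the barrier in electronic energy above the separated molecules at ωB97M-V/def2-TZVP//B3LYP-D3(BJ)/def2-SVP in the gas phase of the exo meta path lies 11.4 kcal/mol below that of the endo ortho path.

On the furan ends, the exo ortho path has 0.34 e on C3 at the transition state of the exo ortho path and 0.17 e on C5. The exo meta path has 0.03 e on C5 at the transition state of the exo meta path and 0.49 e on C3. The carbonyl atoms come next. In rising order of the charge on C7 at the transition state: the exo ortho path, 0.11 e, and the endo ortho path, 0.12 e, about the same; the endo meta path, 0.15 e, and the exo meta path, 0.15 e, about the same. Does the charge on C7 at the transition state go along with the barrier?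

Among the four paths, in every pair that differs in both, the lower barrier in electronic energy above the separated molecules at ωB97M-V/def2-TZVP//B3LYP-D3(BJ)/def2-SVP in the gas phase goes with the more positive charge on C7 at the transition state; in one further pair the barrier differs though that charge does not.

The charge on O6 comes next. In rising order of the charge on O6 at the transition state: the exo meta path, -0.59 e, and the endo meta path, -0.58 e, about the same; the endo ortho path, -0.51 e; the exo ortho path, -0.47 e. Does the charge on O6 go along with the barrier?

Among the four paths, in every pair that differs in both, the lower barrier in electronic energy above the separated molecules at ωB97M-V/def2-TZVP//B3LYP-D3(BJ)/def2-SVP in the gas phase goes with the more negative charge on O6 at the transition state; in one further pair the barrier differs though that charge does not.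

The reaction energies come next. In rising order of the reaction energy in electronic energy between the separate, relaxed molecules of the two sides at ωB97M-V/def2-TZVP//B3LYP-D3(BJ)/def2-SVP in the gas phase: the exo meta path, -7.9 kcal/mol, and the endo meta path, -7.2 kcal/mol, about the same; the exo ortho path, -3.4 kcal/mol; the endo ortho path, -1.7 kcal/mol. Does the reaction energy go along with the barrier here?

Among the four paths, in every pair that differs in both, the lower barrier in electronic energy above the separated molecules at ωB97M-V/def2-TZVP//B3LYP-D3(BJ)/def2-SVP in the gas phase goes with the lower reaction energy between the separate, relaxed molecules of the two sides; in one further pair the barrier differs though the reaction energy does not.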